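Across `[N-:9]=[N+:1]=[O:6].COCC[C:4]#[CH:2]>>COCC[c:4]1[n:9][n:1][o:6][cH:2]1`, the bonds to be made are O6-C2 and N9-C4, and no pair of atoms bonded on the left is parted on the right. As drawn, from left to right, this step is a 1,3-dipolar cycloaddition of nitrous oxide to an alkyne. Two molecules stand on the left. Nitrous oxide, `[N-:9]=[N+:1]=[O:6]`, is a chain of three atoms, O6, N1 and N9, drawn with the positive formal charge on the central N1 and the negative one on N9. The alkyne `COCC[C:4]#[CH:2]` is terminal: C2 carries a hydrogen, and C4 carries a chain of two methylene groups ending in a methoxy group. Each new bond joins an end of the three-atom chain to an alkyne carbon, and the central N1 takes no new partner. One molecule stands on the right, `COCC[c:4]1[n:9][n:1][o:6][cH:2]1`, with a ring of five atoms: one oxygen, two nitrogens and two carbons. It is drawn with no formal charges. O6-N1 drops to a single bond, and C2-C4, a triple bond in the alkyne, is a ring bond in the product, drawn double in a Kekulé form.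

The geometries, the harmonic frequencies and the energies all come from one level, B3LYP-D3(BJ)/def2-SVP in the gas phase; the class is one in which two molecules become one; for both reaction energies the reactant side's energy is taken off the product side's: a difference between the separate, relaxed molecules of the two sides; 298.15 K, every species an ideal gas at 1 atm; the entropy term means minus the temperature times the entropy of the product side less that of the reactant side, so lost entropy shows as a plus. The electronic reaction energy of this step, -46.2 kcal/mol, becomes -31.2 kcal/mol in free energy: the correction amounts to +15.0 kcal/mol. By itself the entropy term is +12.6 kcal/mol: of two molecules' translation and rotation only one molecule's is left in the product; the rest of the correction, +2.4 kcal/mol, is zero-point energy and thermal enthalpy. Over all 30,148 computed steps in which two molecules become one, whatever their class, none larger than 28 non-hydrogen atoms, the correction has a median of +18.1 kcal/mol, and four in five lie between +16.0 kcal/mol and +19.8 kcal/mol; for a step whose class is not counted, that gives the rule by the count of molecules: electronic reaction energy plus 18.1 kcal/mol, margin 2.1 kcal/mol. The margin is too narrow for some kinds of joining, though, whose correction is only about 15 kcal/mol. Within the class, over 119 counted steps, the correction has its median at +15.0 kcal/mol; +14.5 kcal/mol to +16.3 kcal/mol holds four of five; this step's own correction lies inside that range. To estimate the reaction energy in free energy of a further step of this class, add 15.0 kcal/mol to its electronic reaction energy and allow a margin of 1.3 kcal/mol (how far that range reaches from its median: at least four in five of the counted steps stay within that margin); a margin here is on the correction alone, not on the reaction energy's own accuracy. On this step, by the count of molecules alone, -46.2 kcal/mol plus 18.1 kcal/mol gives -28.1 kcal/mol, which lies 3.1 kcal/mol from the computed -31.2 kcal/mol: outside the count's margin of 2.1 kcal/mol. The class's rule on this step: -46.2 kcal/mol plus 15.0 kcal/mol gives -31.2 kcal/mol, which is the computed value to the tenth; of the two the class's rule lands nearer.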